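A: Here is the step as drawn: `C[C:2]1=[CH:4][N:1](C)[C:7](=[O:8])[C:5]1=O>>C[C:2](/[CH:4]=[N:1]/C)=[C:5]=O.[C-:7]#[O+:8]`. The forecaster thought first that C7 would leave with O8 and that the open question would be how evenly its two ring bonds would go.

B: The step drawn here, read from left to right, is a loss of carbon monoxide from a pyrrole-2,3-dione to an imidoylketene. C7 stands in a five-membered ring between N1 and C5. Which of its two bonds was supposed to give way more easily?

A: C7-C5. The forecaster reasoned that this bond joined two carbonyl carbons and would be intrinsically weak. The forecaster argued that C5 could slide toward a ketene once the bond stretched. The forecaster thought N1-C7 much more reluctant to stretch, since nitrogen lone-pair donation into the C7 carbonyl would hold it.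

B: What would that mean for the saddle point?

A: The forecaster expected a concerted but markedly asynchronous transition state. The forecaster pictured C7-C5 close to cleavage there, and it pictured N1-C7 only starting to lengthen.

B: And its place on the path, and the height?

A: The forecaster judged that the transition state would be central. The forecaster reasoned that the step would be uphill and that both fragments would still be in contact at the saddle. The barrier should be raised because an amide bond would have to be broken.

B: What does the optimised structure say about N1-C7?

A: The path opens with an N1-C7 distance of 1.39 Å at the reactant end of the path, and the saddle point has an N1-C7 distance of 2.12 Å at the transition state. The forecast of 1.68 Å for N1-C7 was 0.44 Å too short.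

B: And C7-C5?

A: The reactant has a C7-C5 distance of 1.57 Å at the reactant end of the path, and the optimised saddle point has a C7-C5 distance of 2.21 Å at the transition state. The forecast of 2.10 Å for C7-C5 was 0.11 Å too short, which counts as a hit.

B: How far have the bonds come by that point?

A: Charges are IAO charges and bond orders are Wiberg bond orders in the IAO basis, at B3LYP-D3(BJ)/def2-SVP. The bond order of N1-C7 at the transition state, 0.29, and that of C7-C5, 0.28, are about the same. In the departing fragment the saddle point has C7-O8 with a bond order of 2.35 at the transition state. Along the chain stand N1-C4 with a bond order of 1.73, C5-C2 with a bond order of 1.48 and C2-C4 with a bond order of 1.17.

B: What about the charges at the two ends of N1-C7?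

A: The reactant has a charge of -0.16 e on N1 at the reactant end of the path, and the saddle point has a charge of -0.23 e on N1 at the transition state. The departing carbon starts with a charge of 0.37 e on C7 at the reactant end of the path, and the saddle point gives a charge of 0.21 e on C7 at the transition state.

B: Where on the path does the saddle lie?

A: The path has a single stage, with a synchronicity of 0.94 at the transition state. N1-C7 has covered 76% of the way to its product bond order at the transition state, and C7-C5 has covered 68% of the way to its product bond order. The blind forecast that C7-C5 would break well ahead of N1-C7 does not hold: the step is more synchronous than expected. On average the two breaking bonds stand at 72% of their change in bond order. The blind forecast that the transition state would be central does not hold: the transition state is late.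

B: What does the step cost?

A: Unless something else is named, an energy here is an electronic energy at M06-2X/def2-TZVP on geometries from B3LYP-D3(BJ)/def2-SVP in the gas phase and a barrier is counted from the minimum at the reactant end of the path. For the step as a whole the calculation has a reaction energy that comes to 29.3 kcal/mol in electronic energy between the minima at the two ends of the path at M06-2X/def2-TZVP//B3LYP-D3(BJ)/def2-SVP in the gas phase.

B: And the climb to the saddle?

A: The computed saddle point stands at a barrier of 45.0 kcal/mol in electronic energy above the minimum at the reactant end of the path at M06-2X/def2-TZVP//B3LYP-D3(BJ)/def2-SVP in the gas phase. The blind forecast of 38.0 kcal/mol for the barrier in electronic energy above the minimum at the reactant end of the path at M06-2X/def2-TZVP//B3LYP-D3(BJ)/def2-SVP in the gas phase was 7.0 kcal/mol too low.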